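Which groups sit on the reacting atoms? The drawing answers that: `C[C:6](=[O:4])[C:9](c1ccccn1)=[C:3]=[O:8].C[CH:2]=[O:1]>>C[C:6]1=[C:9](c2ccccn2)[C:3](=[O:8])[O:1][C@H:2](C)[O:4]1`. The ketene `C[C:6](=[O:4])[C:9](=[C:3]=[O:8])c1ccccn1` has a pyridyl ring on C9, and C9 stands between C6 and C3. C6 carries a methyl group and the ketone oxygen O4, and C3 carries O8. In the aldehyde `C[CH:2]=[O:1]`, C2 carries a methyl group, a hydrogen and O1.

Which bonds must change? O4-C2 forms and C3-O1 forms. C2-O1 drops to a single bond, O4-C6 drops to a single bond and C9-C3 drops to a single bond. C6-C9 rises to a double bond. The product `CC1=C(c2ccccn2)C(=O)O[C@H](C)O1` holds a six-membered ring. The step drawn here, read from left to right, is a [4+2] cycloaddition of an alpha-oxoketene with a carbonyl compound to a 1,3-dioxin-4-one.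

What would one look for in these structures? One would expect C3 to be strongly electrophilic and the pyridyl group on C9 to pull further density away from it. The forecaster reasoned that O1 should add easily at C3 and that O4 should be nucleophilic enough to capture C2. The forecaster judged such a reactive cumulene to need only slight distortion, so the barrier from the separated molecules should be easy to pass. One would also expect the step to trade the weak cumulated carbon-carbon double bond and the aldehyde pi bond for two strong carbon-oxygen sigma bonds. The forecaster concluded that the step should be strongly downhill.

How high is the barrier? In what follows, energies are given in electronic energy at ωB97M-V/def2-TZVP//B3LYP-D3(BJ)/def2-SVP in the gas phase, unless something else is named, and a barrier is counted from the separated molecules. The calculation finds a barrier of 7.4 kcal/mol in electronic energy above the separated molecules at ωB97M-V/def2-TZVP//B3LYP-D3(BJ)/def2-SVP in the gas phase. The blind forecast of 13.0 kcal/mol for the barrier in electronic energy above the separated molecules at ωB97M-V/def2-TZVP//B3LYP-D3(BJ)/def2-SVP in the gas phase was 5.6 kcal/mol too high.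

What happens to that number when the kind of energy changes? Zero-point energy brings a barrier of 8.9 kcal/mol in electronic energy with zero-point energy above the separated molecules at ωB97M-V/def2-TZVP//B3LYP-D3(BJ)/def2-SVP in the gas phase. The enthalpy of activation is the heat content of the saddle point minus that of the starting molecules, with zero-point and thermal energy counted in. The saddle point then shows a barrier of 8.3 kcal/mol in enthalpy above the separated molecules at ωB97M-V/def2-TZVP//B3LYP-D3(BJ)/def2-SVP in the gas phase. In free energy it has a barrier of 21.0 kcal/mol in free energy (harmonic, 1 atm) above the separated molecules at ωB97M-V/def2-TZVP//B3LYP-D3(BJ)/def2-SVP in the gas phase. The low modes after Grimme give a barrier of 21.7 kcal/mol in free energy (low modes after Grimme, 1 atm) above the separated molecules at ωB97M-V/def2-TZVP//B3LYP-D3(BJ)/def2-SVP in the gas phase. A change of standard state gives a barrier of 19.1 kcal/mol in free energy (harmonic, 1 M) above the separated molecules at ωB97M-V/def2-TZVP//B3LYP-D3(BJ)/def2-SVP in the gas phase and, with the low modes after Grimme, a barrier of 19.8 kcal/mol in free energy (low modes after Grimme, 1 M) above the separated molecules at ωB97M-V/def2-TZVP//B3LYP-D3(BJ)/def2-SVP in the gas phase.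

From where else can the count start? The complex of the two partners is the other zero. The saddle point then carries a barrier of 10.5 kcal/mol in electronic energy above the complex of the two partners at ωB97M-V/def2-TZVP//B3LYP-D3(BJ)/def2-SVP in the gas phase. In free energy it has a barrier of 13.7 kcal/mol in free energy (harmonic, 1 atm) above the complex of the two partners at ωB97M-V/def2-TZVP//B3LYP-D3(BJ)/def2-SVP in the gas phase. The low modes after Grimme give a barrier of 12.8 kcal/mol in free energy (low modes after Grimme, 1 atm) above the complex of the two partners at ωB97M-V/def2-TZVP//B3LYP-D3(BJ)/def2-SVP in the gas phase.

Where does the step lead? The computed step has a reaction energy of -31.5 kcal/mol in electronic energy between the separate, relaxed molecules of the two sides at ωB97M-V/def2-TZVP//B3LYP-D3(BJ)/def2-SVP in the gas phase. The blind forecast of -27.0 kcal/mol for the reaction energy in electronic energy between the separate, relaxed molecules of the two sides at ωB97M-V/def2-TZVP//B3LYP-D3(BJ)/def2-SVP in the gas phase was 4.5 kcal/mol too high. The path shows a reaction energy of -28.4 kcal/mol in electronic energy between the minima at the two ends of the path at ωB97M-V/def2-TZVP//B3LYP-D3(BJ)/def2-SVP in the gas phase. The geometry level gives a reaction energy of -28.9 kcal/mol in electronic energy between the minima at the two ends of the path at B3LYP-D3(BJ)/def2-SVP in the gas phase.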